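`Br[C:9]#[N+:7][O-:6].C[C:2](c1ccc(OC(F)(F)F)cc1)=[S:8]`

Bromine is the sole substituent on C9, the carbon terminus of the nitrile oxide `Br[C:9]#[N+:7][O-:6]`. The chain of this reactant runs from C9 through N7 to O6, with a triple bond between C9 and N7, a formal positive charge on N7 and a formal negative charge on O6. The other reactant, `C[C:2](c1ccc(OC(F)(F)F)cc1)=[S:8]`, has its reacting atoms in the double bond between C2 and S8. C2 carries a methyl group and an aryl ring, and that benzene ring bears a trifluoromethoxy group at the position para to C2. The oxygen of the trifluoromethoxy group is unlabelled and is a different atom from O6. S8 is terminal and carries no further substituent. The product is `C[C@:2]1(c2ccc(OC(F)(F)F)cc2)[O:6][N:7]=[C:9](Br)[S:8]1`.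

As drawn, from left to right, this step is a 1,3-dipolar cycloaddition of a nitrile oxide to a thiocarbonyl group.

Two bonds form in this step, and each joins one terminus of the nitrile oxide to one atom of the thiocarbonyl group. C9-S8 forms between the carbon terminus and the sulfur. O6-C2 forms between the oxygen terminus and the thiocarbonyl carbon. The pairing as drawn thus puts oxygen on carbon and carbon on sulfur. C9-N7 drops from a triple to a double bond, and S8-C2 drops to a single bond. O6-N7 is drawn as a single bond on both sides of the arrow. No atom leaves either reactant, and no bond is drawn as broken. The formal charges on N7 and O6 are absent from the drawn product.

The product contains a five-membered ring: C2 is bonded to O6 and S8, O6 to N7, N7 to C9 and C9 to S8. C2 now bears four different substituents, namely the methyl group, the aryl ring, O6 and S8, and the product is drawn with one configuration at this carbon. Bromine stays on C9, which is now bonded to N7 and S8. The methyl group and the aryl ring stand on C2 outside the new ring. At the saddle point the reacting atoms C9, N7, O6, C2 and S8 form a ring of five atoms.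

How far a bond has come means the share that it has made of its change in Wiberg bond order between the path's two ends; energies are electronic, at B3LYP-D3(BJ)/def2-SVP, in the gas phase, counted from the complex of the two partners. This step's barrier is 8.0 kcal/mol and its reaction energy -32.9 kcal/mol. At the saddle point C9-S8 measures 2.44 Å (bond order 0.27) and O6-C2 measures 2.52 Å (bond order 0.14). 20%: so far, on the mean, the two forming bonds have come at the saddle point; over 64 steps of the class, computed alike, the median is 23%, and the middle eight tenths run from 18% to 24%: this step lies inside that span. These steps split at their median reaction energy, -35.4 kcal/mol: the more downhill half has its saddle points at a median of 20%, the other half at 24%: in this class the bonds have come less far at the saddle points of the more downhill steps; this step is of the less downhill half. Three classes computed alike, in the order of their median reaction energies, each with that median and with the median of how far the bonds have come at its saddle points: this step's class, 64 steps: -35.4 kcal/mol, 23%; a Claisen-type [3,3]-sigmatropic rearrangement of an allyl vinyl or allyl aryl ether, sulfide or amine, 2,132 steps: -16.3 kcal/mol, 44%; a 1,3-shift of a silyl group from nitrogen to oxygen, 90 steps: +4.7 kcal/mol, 50%. In this step's class the bonds have come within 5 points of the class's median in eight of ten or more of the steps: so much to allow for on a next step of the class; less far the more downhill that next step is. For steps of this kind the more reliable ωB97M-V/def2-TZVP puts the reaction energy about 10 kcal/mol lower than B3LYP-D3(BJ)/def2-SVP does, which would make it about -43 kcal/mol for this step. At ωB97M-V/def2-TZVP the median reaction energy for this step's class would be about -45 kcal/mol in place of -35.4 kcal/mol.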